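The forecaster could see the drawn step, the bonds that change, the level and the medium; it could see no number from the calculation. The step as drawn is `C[S@@:1]([CH2:8][CH:3]=[CH2:7])=[N:4]S(=O)(=O)c1ccc(Cl)cc1>>C[S:1][N:4](S(=O)(=O)c1ccc(Cl)cc1)[CH2:7][CH:3]=[CH2:8]`. The step drawn here, read from left to right, is a [2,3] rearrangement of an allyl sulfilimine to an N-allyl sulfenamide.

What do the structures alone settle? On the left S1 carries the methyl group, the allyl chain through C8, and a double bond to N4, and N4 carries the sulfonyl group with its chlorophenyl ring. On the right S1 keeps the methyl group and is singly bonded to N4, and N4 now carries the allyl chain through C7. So C7-N4 forms and C8-S1 breaks, while C7-C3 drops to a single bond and C3-C8 rises to a double bond. That much is bookkeeping. It leaves three things open: how high the barrier stands, how long the two changing bonds are at the transition state, and where on the path that transition state lies.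

The forecaster reasoned that the allylic sulfur-carbon bond should be weak. It expected the nitrogen to attack as the negative end of the sulfur-nitrogen ylide. The forecaster thought the sulfonyl group would drain some density from that nitrogen, but it also thought that the same group would stabilise the product strongly. The forecaster concluded that the step should be clearly exothermic. The forecaster guessed a figure for the barrier of such an intramolecular shift from these features. The forecaster reasoned that a step running downhill should have an early transition state. It guessed a figure for each of the two distances at that point.

Now to the tests, and the height of the climb comes up for questioning at once. A number for it needs a convention behind it. What follows is electronic energy at B3LYP-D3(BJ)/def2-SVP in the gas phase, with each barrier counted from the reactant at its lowest located minimum, wherever nothing else is named. The calculation finds a barrier that comes to 10.4 kcal/mol in electronic energy above the reactant at its lowest located minimum at B3LYP-D3(BJ)/def2-SVP in the gas phase. The blind forecast of 19.0 kcal/mol for the barrier in electronic energy above the reactant at its lowest located minimum at B3LYP-D3(BJ)/def2-SVP in the gas phase proved 8.6 kcal/mol too high.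

How far apart do the two ends of the step lie? Here the calculation has a reaction energy that comes to -25.2 kcal/mol in electronic energy between the reactant and the product, each at its lowest located minimum at B3LYP-D3(BJ)/def2-SVP in the gas phase.

Next come the distances, one bond at a time. The forming bond has to be judged against where it ends up, and the optimised structures show a C7-N4 distance of 1.48 Å at the product end of the path and a C7-N4 distance of 2.37 Å at the transition state. The forecast of 2.20 Å for C7-N4 proved 0.17 Å too short. The breaking bond has to be judged against the other end of the path, and it shows a C8-S1 distance of 1.89 Å at the reactant end of the path and a C8-S1 distance of 2.40 Å at the transition state. The forecast of 2.35 Å for C8-S1 proved 0.05 Å too short, which counts as a hit.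

Where on the path does the transition state lie? Another measure is needed to ask that. By bond order is meant the Wiberg bond order in the IAO basis, by charge the IAO charge. Does the path pause anywhere between its two ends? The path has a single stage.

What of the charges at the two ends of the breaking bond? Sulfur shows a charge of 0.88 e on S1 at the reactant end of the path and a charge of 0.57 e on S1 at the transition state. Its partner carbon shows a charge of -0.35 e on C8 at the reactant end of the path and a charge of -0.27 e on C8 at the transition state.

Then the bonds themselves. The computed structure has a bond order of 0.25 for C7-N4 and a bond order of 0.40 for C8-S1. Within the allyl chain the same point carries a bond order of 1.40 for C3-C8 and a bond order of 1.57 for C7-C3.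

How far has each bond travelled in its own change? C7-N4 stands at 25% of its change in bond order, and C8-S1 stands at 52% of its change in bond order. At the transition state, C7-N4 is less advanced than C8-S1. The two forming and breaking bonds have made 38% of their change in bond order on average at the transition state. The blind forecast that the transition state would be early holds: this is an early transition state. Oxidised sulfur needs a larger basis than def2-SVP. On the same geometries the more reliable ωB97M-V/def2-TZVP gives this step a barrier of 19.7 kcal/mol and a reaction energy of -17.6 kcal/mol.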